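The bonds that have to be made and broken are read from the atom labels of `[CH3:8][OH:9].C/[N:3]=[CH:4]/CC1CCC1>>[CH2:8]=[O:9].C[NH:3][CH2:4]CC1CCC1`. The step drawn here, read from left to right, is an uncatalysed transfer of two hydrogens from an alcohol to an imine. Two bonds form, H8-C4 and H9-N3, and two break, H8-C8 and O9-H9. H8 passes from C8 to C4, and H9 passes from O9 to N3. The alcohol is methanol: C8 bears H8 and two further hydrogens, and O9 is bonded to C8 and H9. The imine has a methyl group on N3. C4, joined to N3 by the double bond, bears one hydrogen and a methylene group, and that methylene group links C4 to a cyclobutane ring, a four-membered ring of carbons. On the product side, methanol has become formaldehyde, and C8-O9 rises to a double bond. The imine has become an amine, and C4-N3 drops to a single bond. In the amine, N3 bears the former H9, its methyl group and C4, while C4 bears the former H8, a second hydrogen and the methylene group. By reaction energy is meant the difference between the separate, relaxed molecules of the two sides; both levels are run on one set of geometries, from B3LYP-D3(BJ)/def2-SVP; electronic energies in the gas phase are used throughout. This step's reaction energy is -0.7 kcal/mol at B3LYP-D3(BJ)/def2-SVP and 2.3 kcal/mol at B3LYP-D3(BJ)/def2-TZVP; that is a shift of +3.0 kcal/mol; the two levels give the reaction energy opposite signs. Among the 168 steps counted for this class, the shift has a median of +2.1 kcal/mol, eight of ten from +1.2 kcal/mol to +3.2 kcal/mol; among those counted, this step lies inside that span. On a further step of the class, add 2.1 kcal/mol to its reaction energy at B3LYP-D3(BJ)/def2-SVP to estimate the one at B3LYP-D3(BJ)/def2-TZVP, allowing 1.1 kcal/mol, that span's farthest reach from its median; the margin is on the shift between the two levels alone, not on how accurate either level is. Applied to this step, the rule turns -0.7 kcal/mol into 1.4 kcal/mol (plus 2.1 kcal/mol); at B3LYP-D3(BJ)/def2-TZVP the calculation gives 2.3 kcal/mol, 0.9 kcal/mol away, inside the margin.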